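`C=C[C:9]#[N+:6][O-:8].COC[C:4]#[N:7]`

What happens to the barrier and to the transition state of this ring closure when the vinyl group on C9 is exchanged for a trifluoromethyl group?

The vinyl member is drawn as `C=C[C:9]#[N+:6][O-:8].COC[C:4]#[N:7]>>C=C[c:9]1[n:6][o:8][c:4](COC)[n:7]1`. In the trifluoromethyl member, `FC(F)(F)[C:9]#[N+:6][O-:8]` takes the place of `C=C[C:9]#[N+:6][O-:8]`, and the partner `COC[C:4]#[N:7]` stays as it is. The exchanged group sits directly on C9, the carbon end of the unit C9, N6, O8, which is drawn with a formal positive charge on N6 and a formal negative charge on O8. C9 is an atom that gains a bond: C9-N7 forms to the nitrogen of the partner. O8 stands two bonds from C9, at the opposite end of that unit. O8-C4 forms to the nitrile carbon, which carries the methoxymethyl chain in both members. The atoms C9, N6, O8, C4 and N7 end up in one ring of five atoms, `C=Cc1noc(COC)n1` in the vinyl member and `COCc1nc(C(F)(F)F)no1` in the trifluoromethyl member.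

The open questions are these. How high is the barrier in each member? How long is each new bond at the transition state once the group on C9 is exchanged? How evenly do the two new bonds change, and where does the step end?

The barrier comes up now. Unless something else is named, an energy here is an electronic energy at ωB97M-V/def2-TZVP on geometries from B3LYP-D3(BJ)/def2-SVP in the gas phase, and a barrier is counted from the separated molecules. In the calculation, from the vinyl member to the trifluoromethyl member the barrier in electronic energy above the separated molecules at ωB97M-V/def2-TZVP//B3LYP-D3(BJ)/def2-SVP in the gas phase goes up by 1.4 kcal/mol, from 10.6 kcal/mol to 12.0 kcal/mol. For comparison, the barrier in electronic energy above the separated molecules at B3LYP-D3(BJ)/def2-SVP in the gas phase for the trifluoromethyl member, 8.9 kcal/mol, is higher than that for the vinyl member, 7.3 kcal/mol.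

Now each transition state, bond by bond. The group stands on C9. The bond to take up now is C9-N7, which ends at that carbon. C9-N7 at the transition state of the vinyl member, 2.03 Å, is longer than that bond at the transition state of the trifluoromethyl member, 1.98 Å. The other new bond, O8-C4, lies at the opposite end of the unit. In the optimised structures, O8-C4 at the transition state of the vinyl member, 2.22 Å, is shorter than that bond at the transition state of the trifluoromethyl member, 2.37 Å.

How far have the two new bonds come on the way to the ring? By bond order is meant the Wiberg bond order in the IAO basis, at B3LYP-D3(BJ)/def2-SVP. The mean share of their change in bond order that the two forming bonds have made at the transition state of the vinyl member, 23%, and that at the transition state of the trifluoromethyl member, 21%, are about the same, and the transition state is early in both members.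

How evenly do the two bonds change? The synchronicity at the transition state of the trifluoromethyl member, 0.71, is smaller than that at the transition state of the vinyl member, 0.82.

Where does the step end? Both members close the ring, and the reaction energy in electronic energy between the separate, relaxed molecules of the two sides at ωB97M-V/def2-TZVP//B3LYP-D3(BJ)/def2-SVP in the gas phase for the vinyl member, -59.9 kcal/mol, is higher than that for the trifluoromethyl member, -63.0 kcal/mol.

Which of the two distances goes along with the barrier in this pair? In this pair the lower barrier in electronic energy above the separated molecules at ωB97M-V/def2-TZVP//B3LYP-D3(BJ)/def2-SVP in the gas phase goes with the shorter O8-C4 distance at the transition state.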